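Question: for the step `COc1ccc([C:2]#[C:8][CH2:6][O:7][S:3]C)cc1>>COc1ccc([C:2](=[C:8]=[CH2:6])[S@:3](C)=[O:7])cc1`, how high is the barrier, how long are the two changing bonds at the transition state, and where does that transition state stand between the two ends of the path?

The forecaster pictured a cyclic array of S3, O7, C6, C8 and C2 in one movement. It reasoned that the sulfur lone pair should reach across to the alkyne carbon C2, and that C6-O7 should lengthen at the same time.

The drawing gives the connections. In the reactant, S3 carries a methyl group and is bonded to O7, and O7 is bonded to C6. C6 is joined to C8, C8 is joined to C2 by a triple bond, and C2 carries an aryl ring with a methoxy group. As drawn, C2-S3 forms and C6-O7 breaks. C8-C6 and O7-S3 each rise to a double bond, and C2-C8 goes from a triple to a double bond. As drawn, from left to right, this step is a [2,3]-sigmatropic rearrangement of a propargylic sulfenate to an allenyl sulfoxide.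

The forecaster argued that a weak oxygen-sulfur single bond would be traded for a much stronger sulfinyl bond, and that this should give the step a strong driving force. It assumed that the aryl ring on C2 should help as the alkyne bends toward the allene. The forecaster inferred the height of the barrier from that driving force, from the preorganised array and from the aryl ring. The forecaster expected C2-S3 to be long at the saddle point because sulfur is large. It expected C6-O7 to be clearly stretched there. The forecaster concluded that the bond changes should be balanced, with the transition state central.

Now the calculation, beginning with the carbon-oxygen bond. The optimised structures have C6-O7 at 1.43 Å at the reactant end of the path and C6-O7 at 1.94 Å at the transition state. The forecast of 1.95 Å for C6-O7 came out 0.01 Å too long, which counts as a hit.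

Next comes the new bond between carbon and sulfur. The saddle point has C2-S3 at 2.33 Å. The forecast of 2.45 Å for C2-S3 came out 0.12 Å too long, which counts as a hit. The path closes with C2-S3 at 1.87 Å at the product end of the path.

How high is the climb to that saddle point? What follows is electronic energy at ωB97M-V/def2-TZVP on geometries from B3LYP-D3(BJ)/def2-SVP in the gas phase wherever nothing else is named, with each barrier counted from the minimum at the reactant end of the path. The path has a single stage. The barrier in electronic energy above the minimum at the reactant end of the path in the gas phase, always with the saddle point and the minima on both sides as optimised at B3LYP-D3(BJ)/def2-SVP, comes to 22.2 kcal/mol at B3LYP-D3(BJ)/def2-SVP, 16.5 kcal/mol at B3LYP-D3(BJ)/def2-TZVP, 26.7 kcal/mol at ωB97X-D/6-311+G(d,p), 28.9 kcal/mol at ωB97X-D/def2-SVP and 23.3 kcal/mol at ωB97M-V/def2-TZVP. The blind forecast of 22.0 kcal/mol for the barrier in electronic energy above the minimum at the reactant end of the path at ωB97M-V/def2-TZVP//B3LYP-D3(BJ)/def2-SVP in the gas phase came out 1.3 kcal/mol too low, which counts as a hit.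

What does a continuum medium do to this climb? Going from the gas phase to the SMD (solvation model based on density) continuum model of toluene at B3LYP-D3(BJ)/def2-SVP, in electronic energy, moves the barrier, counted from the minimum at the reactant end of the path, by 0.6 kcal/mol, which counts as about the same. Going from the gas phase to the SMD (solvation model based on density) continuum model of acetonitrile at B3LYP-D3(BJ)/def2-SVP, in electronic energy, moves the barrier, counted from the minimum at the reactant end of the path, by 0.3 kcal/mol, which counts as about the same.

Where, then, does the saddle point stand between the two ends? Bond orders are Wiberg bond orders in the IAO basis and charges are IAO charges, at B3LYP-D3(BJ)/def2-SVP. The two bonds named in the drawing stand at a C2-S3 bond order of 0.38 at the transition state and a C6-O7 bond order of 0.44. Around the remaining links of the array, the same structure has a C8-C6 bond order of 1.45, an O7-S3 bond order of 1.14 and a C2-C8 bond order of 2.24.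

The charges on the sulfinyl pair belong beside these figures. Oxygen goes from -0.50 e on O7 at the reactant end of the path to -0.66 e on O7 at the transition state. Sulfur goes from 0.32 e on S3 at the reactant end of the path to 0.69 e on S3 at the transition state.

Progress can be stated bond by bond: C2-S3 has made 48% of its change in bond order, and C6-O7 has made 54% of its change in bond order. On average the two forming and breaking bonds stand at 51% of their change in bond order, and the same structure has a synchronicity of 0.94 at the transition state. The blind forecast that the transition state would be central holds: this is a central transition state.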